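I start with the frontier orbitals of the two molecules in this step: `COC(=O)C[N+:6](=[CH2:5])[O-:2].C[CH:4]=[S:8]>>COC(=O)C[N:6]1[CH2:5][S:8][C@@H:4](C)[O:2]1`. Here, partner A is `[CH2:5]=[N+:6]([O-:2])CC(=O)OC`, which bears O2, C5 and N6, and partner B is `C[CH:4]=[S:8]`, which bears C4 and S8. I take partner A: it has the HOMO of partner A at -6.4 eV at B3LYP-D3(BJ)/def2-SVP and the LUMO of partner A at -1.0 eV at B3LYP-D3(BJ)/def2-SVP. Now partner B: it has the HOMO of partner B at -6.0 eV at B3LYP-D3(BJ)/def2-SVP and the LUMO of partner B at -2.1 eV at B3LYP-D3(BJ)/def2-SVP. Which filled orbital lies closer to which empty one? I cross the pairs: the gap from the HOMO of partner A to the LUMO of partner B at B3LYP-D3(BJ)/def2-SVP, 4.3 eV, is smaller than the gap from the HOMO of partner B to the LUMO of partner A at B3LYP-D3(BJ)/def2-SVP, 5.0 eV.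

Now I turn to the drawing. The step drawn here, read from left to right, is a 1,3-dipolar cycloaddition of a nitrone to a thiocarbonyl group. I list what has to change. C5-S8 forms. O2-C4 forms. C5-N6 drops to a single bond. S8-C4 drops to a single bond. The product ring has five atoms: N6, C5, S8, C4 and O2. N6 carries a formal plus charge and O2 a formal minus charge in partner A, and the product shows neither. What sits near the reacting atoms? C4 bears a methyl group and a hydrogen. C5 is a methylene end. The ester group stands one methylene away from N6. That settles the inventory, and I move on to the open questions.

How long are the two new bonds at the saddle point? The optimised structure has lengths of 2.61 Å for C5-S8 and 2.06 Å for O2-C4 at the transition state. I need the end of the path as a yardstick, which has C5-S8 measuring 1.86 Å at the product end of the path and O2-C4 measuring 1.45 Å. How far has each bond come? Bond orders are Wiberg bond orders in the IAO basis and charges are IAO charges, at B3LYP-D3(BJ)/def2-SVP. The saddle point carries C5-S8 with a bond order of 0.27 at the transition state and O2-C4 with a bond order of 0.34. I put that as progress: C5-S8 has covered 24% of the way to its product bond order, and O2-C4 has covered 31% of the way to its product bond order. On average the two forming bonds stand at 27% of their change in bond order. What about the bonds that weaken? I find C5-N6 with a bond order of 1.49, S8-C4 with a bond order of 1.54 and N6-O2 with a bond order of 1.20. Where between reactant and product does the saddle point lie? The transition state is early, and the path runs in one stage.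

Now for energies. Unless something else is named, barriers are counted from the separated molecules and given in electronic energy, in the gas phase, at ωB97M-V/def2-TZVP//B3LYP-D3(BJ)/def2-SVP. What does it cost to bend each partner into shape? I compare the two: the electronic distortion energy of partner B at B3LYP-D3(BJ)/def2-SVP in the gas phase, 5.4 kcal/mol, is smaller than that of partner A, 7.9 kcal/mol. What comes back once the bent partners meet? The calculation has an electronic interaction energy of -24.0 kcal/mol between the two distorted partners at the transition state at B3LYP-D3(BJ)/def2-SVP in the gas phase.

How high is the barrier? I count a -4.4 kcal/mol barrier at ωB97M-V/def2-TZVP//B3LYP-D3(BJ)/def2-SVP in the gas phase, in electronic energy, above the separated molecules. A second count gives a 3.2 kcal/mol barrier at ωB97M-V/def2-TZVP//B3LYP-D3(BJ)/def2-SVP in the gas phase, in electronic energy, above the complex of the two partners. The minus sign means that the saddle point lies below the separated molecules, which first bind to a complex 7.6 kcal/mol below them. Where does the step end? It ends with a reaction energy of -37.5 kcal/mol at ωB97M-V/def2-TZVP//B3LYP-D3(BJ)/def2-SVP in the gas phase, in electronic energy, between the separate, relaxed molecules of the two sides.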